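`CO[C-:1]([CH:5]=[CH2:4])[N+:8]#[C:7]C>>CO[C:1]1=[CH:5][CH2:4][C:7](C)=[N:8]1`

`C[C:7]#[N+:8][C-:1](c1ccc(C#N)cc1)[CH:5]=[CH2:4]>>C[C:7]1=[N:8][C:1](c2ccc(C#N)cc2)=[CH:5][CH2:4]1`

The two reactions drawn here belong to one class: read from left to right, each is a 1,5-electrocyclisation of a C-vinyl nitrile ylide.

One swap separates the two drawings: the methoxy member has a methoxy group on C1, bound through its oxygen, and the 4-cyanophenyl member has a 4-cyanophenyl ring on C1, bound through a ring carbon, with the cyano group para to that link. The rest of the reactant is shared. The reacting chain runs C4, C5, C1, N8, C7, with a terminal methylene at C4 and a methyl group on C7. Formal charges: minus on C1, plus on N8. C5 and C4 make up the vinyl arm, and N8 and C7 are triply bonded. One new bond closes the chain: C7-C4 forms, joining its two ends. No bond breaks. Along the chain the drawing reshuffles: C1-C5 rises to a double bond, C5-C4 drops to a single bond, and the link between C7 and N8 goes from triple to double. The varied group sits on C1, the middle atom of the chain, a neighbour of C5 and N8 and neither end of the new bond. Each product is a neutral five-membered ring holding one nitrogen, with the methyl group on one ring carbon and the varied group on another.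

For either member a barrier is the height above the reactant at its lowest located minimum; which barrier is the lower is said only for gaps over 1.0 kcal/mol; both levels are asked on one set of geometries, optimised at B3LYP-D3(BJ)/def2-SVP; electronic energy and the gas phase hold for every barrier here.

The methoxy member comes to a barrier of 10.1 kcal/mol at B3LYP-D3(BJ)/def2-SVP, the 4-cyanophenyl member to one of 11.6 kcal/mol: the two lie 1.5 kcal/mol apart, and the methoxy member has the lower barrier.

The methoxy member's barrier stands at 9.6 kcal/mol and the 4-cyanophenyl member's at 10.9 kcal/mol at B3LYP-D3(BJ)/def2-TZVP, a gap of 1.3 kcal/mol with the methoxy member as the lower.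

The barriers move by -0.5 kcal/mol for the methoxy member and by -0.7 kcal/mol for the 4-cyanophenyl member between B3LYP-D3(BJ)/def2-SVP and B3LYP-D3(BJ)/def2-TZVP; taken as the 4-cyanophenyl member's barrier less the methoxy member's, the gap is +1.5 kcal/mol at B3LYP-D3(BJ)/def2-SVP and +1.3 kcal/mol at B3LYP-D3(BJ)/def2-TZVP, a move of 0.2 kcal/mol.

Among 112 counted pairs that 98 reactions of the class form, barriers move by 0.5 kcal/mol in the median, gaps by 0.2 kcal/mol, each taken without its sign; in eight of ten pairs the gap moves by 0.5 kcal/mol at most; of the 57 pairs whose gap is called at B3LYP-D3(BJ)/def2-SVP, the order is kept at B3LYP-D3(BJ)/def2-TZVP by 51, turned round by none and too close to call for 6; the count holds this pair too.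

Where a further pair of the class comes in, take the gap at B3LYP-D3(BJ)/def2-SVP as the estimate of the gap at B3LYP-D3(BJ)/def2-TZVP, usually to within 0.5 kcal/mol; a barrier by itself moves by 0.5 kcal/mol in the median, at least twice as far as a gap (0.2 kcal/mol); how true either level is lies outside these numbers.

Worked on this pair: a move of 0.2 kcal/mol, within the 0.5 kcal/mol that eight of ten keep; the pair's order holds: the methoxy member has the lower barrier at B3LYP-D3(BJ)/def2-SVP and at B3LYP-D3(BJ)/def2-TZVP.

How often such an estimate holds was counted on some computed cases of the class; for further cases it may hold less often.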